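`CCc1ccc(-n2ccc3c2C(=O)NCC[C:2]3=[O:7])cc1.[FeH2:6]<-1<-2(<-[C-]#[O+])<-[P:5](CC[NH:1]1CC[P:3]2(C)C)(C)C`

The bonds at stake in this case join H6a to the ketone carbon C2 and to Fe6: `CCc1ccc(-n2ccc3c2C(=O)NCC[C:2]3=[O:7])cc1.[FeH2:6]<-1<-2(<-[C-]#[O+])<-[P:5](CC[NH:1]1CC[P:3]2(C)C)(C)C>>CCc1ccc(-n2ccc3c2C(=O)NCC[C@H:2]3[O-:7])cc1.[FeH+:6]<-1<-2(<-[C-]#[O+])<-[P:3](CC[NH:1]2CC[P:5]1(C)C)(C)C`. In the drawing C2-H6a forms while Fe6-H6a breaks. The step is the shift of a hydride from a pincer complex of iron to a carbonyl group, as far as the ion pair. In the starting complex Fe6 bears carbon monoxide and an amine pincer with two dimethylphosphino arms, beside the hydrides H6b and H6a, and N1 of that pincer bears H1. The geometries and energies were taken from the neural network potential OrbMol v2. The ketone carbon C2 bears O7 and belongs to a ring fused to a pyrrole, whose nitrogen carries an ethylphenyl group.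

The forecaster saw the structures, the type of step, the method and a remark on the start, and no number. The forecaster placed H6a opposite the strongly accepting carbon monoxide or opposite the other hydride, and judged it strongly hydridic in either position. It reasoned that the phosphine arms and the amine made the iron electron-rich, which further favoured release of the hydride. It took H1 to hold the ketone in place through a hydrogen bond to O7, and it looked for that bond to strengthen as charge built on O7 and to provide most of the stabilisation of the saddle point. It rated the ketone a fairly poor acceptor, with C2 conjugated to an electron-rich pyrrole and the ring-fused carbonyl somewhat hindered, yet it still judged the barrier low. Charge separation in the gas phase looked costly to it, but it pictured a tight pair in which O7 kept its hydrogen bond to H1 and lay near the cationic iron with its open site, and electrostatic attraction recovered most of the cost. The forecaster then reasoned that a low barrier and a near thermoneutral step pointed to a somewhat early saddle point, in which the iron-hydride bond stretched only modestly and the new contact between C2 and H6a remained long.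

At the start the two molecules make up one complex. C2-H6a measures 1.61 Å at the transition state, and Fe6-H6a is 1.62 Å at the saddle point. The guess of 1.68 Å for C2-H6a at the saddle was 0.07 Å too long. For Fe6-H6a at the saddle the guess came to 1.66 Å, 0.04 Å too long. On the amine side, O7···H1 is 1.81 Å in the transition structure, and N1-H1 is 1.03 Å at the transition state. O7-C2 is 1.26 Å in the transition structure. Fe6-H6b comes to 1.55 Å at the transition state. At the transition state Fe6-P3 comes to 2.19 Å, and at the transition state Fe6-P5 reads 2.19 Å. Bond lengths at the start and the end are left out, as too few were checked. The drawn product form carries O7 as an alkoxide on C2, with a positive charge on Fe6. At the end H1 is still on N1 and holds O7, and the two ions lie together as a pair. The drawing leaves it out, but at the end H6a is still held by Fe6 as well.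

OrbMol v2 approximates ωB97M-V/def2-TZVPD; a small network trained at that level on like steps corrected the electronic energies. All three points were computed with paired spins, as a singlet. Gas-phase electronic energy is meant, counted from the first minimum. The path passes through a saddle point 6.5 kcal/mol above the start. The start is one located arrangement of the partners, in one conformer, which need not be the lowest. On the barrier the forecaster gave 10.0 kcal/mol, which is 3.5 kcal/mol too high. The step ends 2.8 kcal/mol above its start, which leaves 3.7 kcal/mol for the reverse step. The guess for the end minus the start, 3.0 kcal/mol, came out 0.2 kcal/mol too high. Electronic energies contain no zero-point energy, while a hydrogen moves in this step. The other steps of the cycle were not calculated.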